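A methyl group and a branched alkyl carbon flank the moving bond in `C(O)(/C=C/c1ccc(NC(=O)C2(NC(c3ccc4[n:2](C5CCCCC5)[c:5](-[c:3]5[cH:7]cc[n:1]5[CH3:6])[n:4]c4c3)=O)CCC2)cc1)=O`, compound P, and in `N(Cc1cc(ccc1)C(F)(F)F)(C1CC1)[C@@H:10](C1CC1)[c:16]1nn[n:15][n:14]1-[c:11]1[cH:8]ccc[c:13]1C`, compound Q. In each the step is a biaryl-type turn through the plane. In compound P the bond C3-C5 joins a pyrrole ring, through C3, to a benzimidazole ring system, through C5, the carbon held between N2 and N4. In compound Q the bond N14-C11 joins a tetrazole ring, through N14, to a benzene ring, through C11. Behind structures and energies stands a neural network potential named OrbMol v2. Next to the axis of compound P, N2 bears a branched alkyl carbon, N4 is bare, N1 bears a methyl group and C7 bears a hydrogen. The pyrrole ring swings about C3-C5, and its edges sweep past those of the benzimidazole. In the flat form of compound P N1 lines up with N4, and C7 with N2. The angle between the two ring planes of compound P is about 40° at the start, 1° at the saddle point and about 40° at the end. Of the four atoms beside the axis of compound Q, N15 is bare, C16 bears a branched alkyl carbon, C8 bears a hydrogen and C13 bears a methyl group. The benzene ring and the tetrazole ring swing against each other about N14-C11, and their edges meet in pairs. In the flat form of compound Q C16 lines up with C8, and N15 with C13. The twist about N14-C11 of compound Q reads 2° in the transition state, against about 65° at the start and about 55° at the end. Set side by side, the drawings pair their edges alike: in each, the methyl group faces a bare nitrogen and the branched carbon faces a ring hydrogen. The atoms themselves differ: the bond in compound P runs from carbon to carbon and its methyl group sits on a ring nitrogen, while the bond in compound Q runs from nitrogen to carbon and its methyl group sits on a ring carbon. These molecules differ in more than the groups beside the axis. The branched carbon on N2 of compound P belongs to a cyclohexyl ring, and the benzene part of the benzimidazole carries an amide chain that runs through a cyclobutane ring to a phenyl ring and an acrylic acid group. The branched carbon C10 of compound Q bears a cyclopropyl ring, the hydrogen H10 and an amine nitrogen, which carries a further cyclopropyl ring and a benzyl group with a trifluoromethyl substituent. The group joined through C16-C10 of compound Q turns as well. Numbers mean gas-phase electronic energy, measured from the starting minimum. The motion requires a climb of 4.2 kcal/mol to the saddle point for compound P and a barrier of 11.6 kcal/mol for compound Q. One starting conformer of each molecule was followed. At the transition state, where N1 of compound P meets N4, H6···N4 is down to 2.54 Å. On the edge where C16 of compound Q faces C8, the closest contact at the saddle point is H10···H8 at 1.64 Å. The end of compound P lies at 0.2 kcal/mol against the start, which counts as level. The end of compound Q lies 1.1 kcal/mol above the start. Compound Q has the higher barrier, 7.4 kcal/mol above that of compound P. This comparison sets the nitrogen-to-carbon axis of compound Q, with its methyl group on the benzene ring, against the carbon-to-carbon axis of compound P, with its methyl group on the pyrrole nitrogen. Each molecule has a single computed saddle point here, and more may exist. Each computed path runs from the start through the saddle point to the end, with both rings passing through alignment at the top. The potential stands in for ωB97M-V in def2-TZVPD.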